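The bonds to be made and broken in this step run between the named atoms of `[BH3-:1][NH3+:4].Fc1ccc([C:2](C2CC2)=[O:5])cc1>>[BH2:1][NH2:4].Fc1ccc([C@H:2](C2CC2)[OH:5])cc1`. As drawn, from left to right, this step is a transfer of two hydrogens from an amine borane to a carbonyl group. The bonds to be made are H1-C2 and H4-O5; the bonds to be broken are B1-H1 and H4-N4. The amine borane has boron B1 bonded directly to nitrogen N4. B1 carries three hydrogens, H1 among them, and is drawn with a formal negative charge. N4 also carries three hydrogens, H4 among them, and is drawn with a formal positive charge. H1 and H4 thus stand on neighbouring atoms of one molecule. The carbonyl partner is the ketone `[O:5]=[C:2](c1ccc(F)cc1)C1CC1`. Its carbonyl carbon C2 is double-bonded to O5 and bears no hydrogen. The two other substituents on C2 are a cyclopropyl group, a three-membered carbon ring attached through one ring carbon, and a para-fluorophenyl group, a benzene ring with fluorine on the carbon opposite the one bonded to C2. Neither substituent holds a labelled atom, and the drawing shows no change in either. H1 leaves B1 and ends on C2, while H4 leaves N4 and ends on O5. C2-O5 drops to a single bond. The products are the alcohol `[OH:5][C@H:2](c1ccc(F)cc1)C1CC1`, where C2 now bears the former H1, O5 and both substituents and is drawn as a stereocentre, and O5 bears the former H4 as a hydroxyl group; and `[BH2:1][NH2:4]`, where B1 and N4 are still joined, each bears two hydrogens, and neither carries a formal charge.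

The geometries come from B3LYP-D3(BJ)/def2-SVP; the barriers, electronic energies in the gas phase, count from the separated molecules. The barrier of this step: 10.0 kcal/mol at B3LYP/def2-SVP; 3.7 kcal/mol at B3LYP-D3(BJ)/def2-SVP; the move, -6.3 kcal/mol. The 34 steps of its class computed alike show -5.5 kcal/mol in the median for that change, eight of ten between -6.5 kcal/mol and -4.8 kcal/mol: this step lies inside that span. A next step of this class computed alike: its barrier at B3LYP/def2-SVP plus the class's median, give or take 1.0 kcal/mol, is what to expect at B3LYP-D3(BJ)/def2-SVP: it held in eight of ten or more of these steps. On this step itself 10.0 kcal/mol with the median added gives 4.5 kcal/mol, 0.8 kcal/mol from the 3.7 kcal/mol at B3LYP-D3(BJ)/def2-SVP: within that allowance.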